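Take `n1c2cc(cnc2[nH]c1-c1c(F)cc[c:3]([NH:6][C:2](=[O:1])[c:7]2[o:5]ccc2)c1)F`, compound P, and start at the fluorine on its pyridine ring. From there the path crosses the fused five-membered imidazole ring, leaves through the carbon between that ring's nitrogens, and steps onto a benzene ring that carries a fluorine of its own. Along that ring sits C3, which bears N6. N6 holds H6 and C2, and C2 holds O1 and C7 of a furan ring, with O5 bonded to C7.

Now `c12c(nc(cc1)C(F)(F)F)c(cc[c:11]2[C:10]([NH:13][c:8]1c(C)cncc1C)=[O:12])OC`, compound Q, walked from its methoxy end. The methoxy group sits on the carbocyclic ring of a quinoline, and a trifluoromethyl group sits on the other ring, beside the ring nitrogen. C11 of the carbocyclic ring carries C10, which holds O12 and N13. N13 holds H13 and C8, and C8 belongs to a pyridine ring.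

Coordinates and energies rest on OrbMol v2 (a neural network potential). At the moving part the pair share one pattern: a carbonyl carbon bonded to a ring carbon and to a nitrogen that holds one hydrogen and one aromatic ring. The step, each time, is a rotation about the bond from carbon to nitrogen of an N-aryl amide. They part at the neighbours: C7 lies in a five-membered ring with O5 beside it, while C11 lies in a fused system of six-membered rings. The ring carbons flanking C3 each hold a hydrogen, whereas those flanking C8 each hold a methyl group. These molecules differ in more than the groups beside the axis.

Compound P comes first, reading the atoms on N6 against O1. C3 and H6 of compound P trade places: C3 is on the side of O1 in the form it leaves, H6 in the form it reaches. In the form it leaves the dihedral angle O1-C2-N6-H6 of compound P is about -175°, at the transition state 68°, in the form it reaches about 5°. The dihedral angle O1-C2-N6-C3 of compound P moves from about -5° through -62° at the saddle to about -155°. At the saddle point C3 and H6 of compound P straddle the carbonyl plane and lean toward O1. Next, bond by bond. In the form it leaves C2-N6 of compound P is 1.37 Å, at the transition state 1.44 Å, in the form it reaches 1.37 Å. At the transition state the sum of the three bond angles at N6 of compound P comes to about 340°; it is 360° in the form it leaves and 357° in the form it reaches. At the saddle point C2-O1 of compound P comes to 1.20 Å; it is 1.22 Å in the form it leaves and 1.22 Å in the form it reaches. C2-C7 of compound P goes from 1.48 Å in the form it leaves to 1.46 Å at the saddle point and to 1.48 Å in the form it reaches. At the saddle point the contact H6···O5 of compound P comes to 3.4 Å; it is 2.2 Å in the form it leaves and 3.8 Å in the form it reaches. The group joined through N6-C3 of compound P turns as well. Then the energies.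

Values are gas-phase electronic energy, measured from the starting minimum. The climb over the top gives a barrier of 18.3 kcal/mol for compound P and a barrier of 11.9 kcal/mol for the way back of compound P. A single starting conformer stands behind each barrier. The second minimum of compound P sits 6.4 kcal/mol above the first.

On to compound Q, with O12, C10, N13, C8 and H13 standing in for O1, C2, N6, C3 and H6. The side of O12 of compound Q is held by C8 in the form it leaves and by H13 in the form it reaches. C10-N13 of compound Q is 1.38 Å in the form it leaves, 1.45 Å in the transition state and 1.38 Å in the form it reaches. A turn about C11-C10 of compound Q comes with the motion. The group joined through N13-C8 of compound Q turns as well. Here the calculation lands on a barrier of 12.5 kcal/mol for compound Q. The end of compound Q lies at 0.6 kcal/mol against the start, which counts as level.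

One transition state was found per molecule, and more may exist. One margin note on the method. The potential stands in for ωB97M-V with def2-TZVPD. Now the pair side by side. The barrier of compound P is 5.8 kcal/mol higher than that of compound Q.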